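The forecaster thought of a three-atom dipole meeting a ring double bond: `FC(F)[C:8]#[N+:6][S-:4].C[C:7]1=[CH:2]CCCC1=O>>C[C@:7]12C(=O)CCC[C@H:2]1[C:8](C(F)F)=[N:6][S:4]2`.

As drawn, from left to right, this step is a 1,3-dipolar cycloaddition of a nitrile sulfide to an alkene.

Partner A is `FC(F)[C:8]#[N+:6][S-:4]`, which bears S4, N6 and C8, and partner B is `C[C:7]1=[CH:2]CCCC1=O`, which bears C2 and C7.

Keep the atoms straight, for later. In partner A the chain runs C8, N6, S4, with the difluoromethyl group on C8, and C8-N6 is drawn triple. In partner B the ring has six members, and the drawn double bond joins C2 and C7. C7 carries the methyl group and is joined to the ketone carbon, while C2 carries one hydrogen. On the product side C8-C2 and S4-C7 are new bonds, C2-C7 drops to a single bond, and C8-N6 is drawn double. S4, N6, C8, C2 and C7 now make one ring, fused to the old ring along C2-C7.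

Now the reasoning from the structures alone. The forecaster reasoned that conjugation with the carbonyl group left C2 electron-poor. It reasoned that the dipole still carried a high-lying filled orbital on C8 and S4. The forecaster concluded that donation from the dipole into partner B would dominate, with C8 engaging C2. The forecaster argued that S4 would have to reach a fully substituted C7. The forecaster assumed that a large atom with a long equilibrium bond like sulfur would stay considerably more extended at the transition state. It guessed a definite length for C8-C2 and a clearly greater one for S4-C7. The forecaster reasoned that losing the conjugation of partner B and building the quaternary center would raise the barrier, and that the polar match of the two partners would lower it. The forecaster concluded with one figure for the barrier from that balance. The forecaster reasoned that one bond well on and the other still far from formed would give a central transition state.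

On to the calculation. The saddle point of this step has a single imaginary frequency of 302i cm-1.

The optimised structure has C8-C2 measuring 2.21 Å at the transition state. The forecast of 2.20 Å for C8-C2 came out 0.01 Å too short, which counts as a hit.

On the sulfur side the calculation has S4-C7 measuring 3.02 Å. The forecast of 2.60 Å for S4-C7 came out 0.42 Å too short.

For scale, the path ends with C8-C2 measuring 1.52 Å at the product end of the path and S4-C7 measuring 1.89 Å.

A note on the separate partners: the gap from the HOMO of partner A to the LUMO of partner B at B3LYP-D3(BJ)/def2-SVP, 5.2 eV, and the gap from the HOMO of partner B to the LUMO of partner A at B3LYP-D3(BJ)/def2-SVP, 5.1 eV, are about the same.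

Now the energies. What follows is electronic energy at ωB97M-V/def2-TZVP on geometries from B3LYP-D3(BJ)/def2-SVP in the gas phase wherever nothing else is named, with each barrier counted from the complex of the two partners.

The step needs a 9.8 kcal/mol barrier in electronic energy above the complex of the two partners at ωB97M-V/def2-TZVP//B3LYP-D3(BJ)/def2-SVP in the gas phase. The blind forecast of 14.0 kcal/mol for the barrier in electronic energy above the complex of the two partners at ωB97M-V/def2-TZVP//B3LYP-D3(BJ)/def2-SVP in the gas phase came out 4.2 kcal/mol too high.

For the whole step the computed figure is a -50.3 kcal/mol reaction energy in electronic energy between the minima at the two ends of the path at ωB97M-V/def2-TZVP//B3LYP-D3(BJ)/def2-SVP in the gas phase.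

Last question: how far along the path does the saddle point sit? Bond orders are Wiberg bond orders in the IAO basis and charges are IAO charges, at B3LYP-D3(BJ)/def2-SVP.

The two forming bonds show a bond order of 0.27 for C8-C2 at the transition state and a bond order of 0.15 for S4-C7. The two drawn multiple bonds show a bond order of 2.15 for C8-N6 and a bond order of 1.55 for C2-C7.

Put on a scale from reactant to product, C8-C2 stands at 28% of its change in bond order, and S4-C7 stands at 16% of its change in bond order. On average the two forming bonds stand at 22% of their change in bond order.

In the motion across the saddle, C8-C2 makes up 84% of the stretching of the two forming bonds in the imaginary mode. Along the path the bonds change in one stage.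

The blind forecast that the transition state would be central does not hold: this is an early transition state.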